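We begin with the groups on either side of the moving bond, and we put `[c:3]1([c:2](cc(F)c[cH:1]1)[O:6]C)-[c:4]1[c:5](Cl)cnc([n:7]1)Nc1cccc(c1)CS(C)(=O)=O`, case A, on the board first. Around C3-C4 of case A, C5 bears a chlorine, N7 is bare, C2 bears a methoxy group and C1 bears a hydrogen. The ring holding C3 is a benzene ring that also carries a fluorine, and the ring holding C4 is a pyrimidine, with N7 as one of its two ring nitrogens. Beside it we put `c1c[c:9]([O:15]C)[c:12]([cH:14]c1)-[c:11]1[n:13](-[c:10]2ccccc2)c(c(n[c:8]1Cl)Cl)=O`, case B. Around C12-C11 of case B, C9 bears a methoxy group, C14 bears a hydrogen, C8 bears a chlorine and N13 bears an aryl ring. Here the ring holding C12 is a benzene ring with the methoxy group as its only substituent besides the other ring, and the ring holding C11 is a pyrazinone, with a carbonyl carbon bonded to N13.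

Now we compare the two columns on the board. On the benzene side the neighbours are the same pair, a methoxy group on one flank and a hydrogen on the other. On the heterocycle side each molecule has a chlorine on one flank. The difference lies on the remaining flank, a ring nitrogen in both, with a bare N7 facing a phenyl-bearing N13. In each the step is a biaryl-type turn through the plane. The drawing at the start and the drawing at the end are the same in each molecule. Behind both energies and geometries stands OrbMol v2 (a neural network potential).

We take case A first and ask which atoms meet on the way over. Going through the plane brings C2 of case A past N7 and C1 past C5. The angle between the two ring planes of case A is about 65° in the first minimum, 0° in the transition structure and about 65° in the second minimum. The methoxy oxygen O6, bonded to C2, is the atom to watch on that side. Where C2 of case A passes N7, the nearest approach is O6···N7 at 2.54 Å. Now we turn to the energy axis. Energies are gas-phase electronic energy, measured from the first minimum. The profile gives a 9.6 kcal/mol barrier for case A. One starting conformer of each molecule was followed. The end of case A lies at 0.0 kcal/mol against the start, which counts as level. A word on the numbers before we move along the board. The potential approximates ωB97M-V in def2-TZVPD.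

Now case B, where the phenyl ring on N13 joins the picture. At the saddle point C9 of case B faces N13 and C14 faces C8. The twist about C12-C11 of case B moves from about 70° through 13° at the transition state to about 70°. N13-C10 of case B turns as well on the way. Here O15 is bonded to C9 and to a methyl group, and C10 is the phenyl carbon bonded to N13. At the saddle point, where C9 of case B meets N13, O15···C10 is down to 2.52 Å. Over this top we find a saddle point 28.3 kcal/mol above the start for case B. End minus start of case B comes to 0.0 kcal/mol, and the two count as level. A single way over the top was computed for each molecule, and others may exist.

We set the two tops side by side. Which stands higher, the one with a bare nitrogen on the flank or the one with a phenyl ring there? Case B has the higher barrier, 18.7 kcal/mol above that of case A. Away from the moving bond, case A carries an anilino arm with a methylsulfonylmethyl group between its ring nitrogens, and case B carries a second chlorine and the carbonyl. These molecules differ in more than the groups beside the axis.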